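In `[CH3:4][OH:5].C1CC([C:7](C2CC2)=[O:6])C1>>[CH2:4]=[O:5].C1CC([C@H:7](C2CC2)[OH:6])C1`, the bonds that have to be made are H4-C7 and H5-O6, and those that have to be broken are H4-C4 and O5-H5. As drawn, from left to right, this step is an uncatalysed transfer of two hydrogens from an alcohol to a carbonyl group. The alcohol on the left is methanol, `[CH3:4][OH:5]`. Its carbon, C4, carries three hydrogens, of which H4 is the one that moves, and a single bond to O5; O5 in turn carries H5. The carbonyl compound is the ketone `[O:6]=[C:7](C1CCC1)C1CC1`. Its carbonyl carbon, C7, is doubly bonded to O6 and singly bonded to two ring carbons: one belongs to a three-membered ring, the other to a four-membered ring. Neither ring has a bond among those that change, and each stands on the right as it stands on the left. On the left, C7 and O6 carry no hydrogen. All four molecules are drawn neutral. Six atoms carry every change: C4, O5, H4, H5, C7 and O6. H4 is bonded to C4 on the left and to C7 on the right, a carbon at each end. H5 is bonded to O5 on the left and to O6 on the right, an oxygen at each end. Two further bonds change their order and stay intact. C4-O5 rises to a double bond. C7-O6 drops to a single bond. The right side holds two new molecules. One is formaldehyde, `[CH2:4]=[O:5]`, in which C4 bears two hydrogens and a double bond to O5. The other is the secondary alcohol `[OH:6][C@H:7](C1CCC1)C1CC1`, in which C7 now bears the former H4, O6 and both rings, O6 bears the former H5, and C7 is drawn with a defined configuration. In this class two molecules meet at the saddle point; level, geometries and harmonic frequencies: B3LYP-D3(BJ)/def2-SVP; ideal gases, 298.15 K, 1 atm each; barriers count from the separated molecules. A Gibbs free energy of activation adds to the electronic barrier the changes in zero-point energy, thermal enthalpy and, times minus the temperature, entropy. 24.1 kcal/mol in electronic energy, 33.5 kcal/mol in free energy: a correction of +9.4 kcal/mol. The entropy term alone comes to +13.0 kcal/mol: at the saddle point two molecules move as one unit, and free motion has turned into vibration. Over 91 counted reactions of the class: a median of +9.7 kcal/mol, +8.9 kcal/mol to +10.4 kcal/mol for four in five; here it lies inside that range. A margin of 0.8 kcal/mol around the electronic barrier plus 9.7 kcal/mol took in at least four in five of these reactions: keep it for a further reaction. Here: 24.1 kcal/mol plus 9.7 kcal/mol makes 33.8 kcal/mol, against 33.5 kcal/mol computed: 0.3 kcal/mol apart, inside the margin. On the same geometries the more reliable ωB97M-V/def2-TZVP gives this step an electronic barrier of 32.9 kcal/mol.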